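Start with what is drawn. `CC[C:1]#[N+:6][CH2-:4]` has an ethyl group on C1, and C1 is triple-bonded to N6, which carries the formal positive charge. N6 is joined to C4, a methylene end with the formal negative charge. This is a nitrile ylide, with C1 and C4 as its two carbon termini. The partner is `C[C:3]#[C:8]c1cccnc1`, an alkyne: C3 carries a methyl group and C8 carries the pyridyl ring. Neither molecule has two alike ends, and that gives two ways to join them.

Path 1 is `CC[C:1]#[N+:6][CH2-:4].C[C:3]#[C:8]c1cccnc1>>CC[C:1]1=[N:6][CH2:4][C:8](c2cccnc2)=[C:3]1C`. Two bonds form: C1-C3 and C4-C8. Its product `CC[C:1]1=[N:6][CH2:4][C:8](c2cccnc2)=[C:3]1C` has the pyridyl-bearing C8 next to C4 and the methyl-bearing C3 next to C1. Path 2 is `CC[C:1]#[N+:6][CH2-:4].C[C:3]#[C:8]c1cccnc1>>CC[C:1]1=[N:6][CH2:4][C:3](C)=[C:8]1c1cccnc1`. Again two bonds form, this time C1-C8 and C4-C3. Its product `CC[C:1]1=[N:6][CH2:4][C:3](C)=[C:8]1c1cccnc1` has the methyl-bearing C3 next to C4 and the pyridyl-bearing C8 next to C1. Each product is a five-membered ring with one nitrogen, one carbon-nitrogen double bond and one carbon-carbon double bond. The two rings differ in where the methyl group and the pyridyl ring sit.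

Which pairing looks best from the structures alone? The forecaster pictured C4 as the electron-rich carbanion end and C1 as the electrophilic site, which is probably mistaken, as the nucleophilic end of such an ylide is usually the nitrile carbon, C1. The forecaster thought that the main interaction would run from the filled orbital of the ylide to the empty orbital of the alkyne. The forecaster assumed, probably wrongly, that the filled orbital would have its largest coefficient on C4; in such ylides it is usually largest on C1. The forecaster reasoned that the pyridyl ring would polarise the triple bond and put the largest lobe of the empty orbital on C3. On the forecaster's premises, by matching large lobe with large lobe, C4 should bond to C3 and C1 should bond to C8, which would be the connectivity of path 2. The forecaster expected that path 1 would have a poorer orbital match and would leave the developing negative charge less well accommodated on the ring-bearing carbon. The forecaster expected that path 2 would have the lower barrier.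

A note for later me: unless the sentence names something else, read every energy as electronic energy at ωB97M-V/def2-TZVP on geometries from B3LYP-D3(BJ)/def2-SVP in the gas phase and every barrier as measured from the separated molecules. Now the two barriers. The blind forecast that path 2 would have the lower barrier does not hold: the barrier in electronic energy above the separated molecules at ωB97M-V/def2-TZVP//B3LYP-D3(BJ)/def2-SVP in the gas phase on path 1, 9.1 kcal/mol, and that on path 2, 8.9 kcal/mol, are about the same. Written as a gap, the barrier in electronic energy above the separated molecules at ωB97M-V/def2-TZVP//B3LYP-D3(BJ)/def2-SVP in the gas phase of path 2 and that of path 1 lie 0.2 kcal/mol apart, which counts as about the same. Path 2 and path 1 lie too close to name a winner.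

Next, the two saddle points themselves, with a note on the quantities: the bond orders are of Wiberg's kind, in the IAO basis and the charges are IAO charges, at B3LYP-D3(BJ)/def2-SVP. Where do they sit along their paths? The transition state is early in both paths. And how far have the forming bonds come? The two paths are about the same in the mean share of their change in bond order that the two forming bonds have made and the synchronicity, all at the transition state.

What differs, then? Look at the ylide carbons, each of which gains a new bond on either path. At the methylene end, the charge on C4 at the transition state of path 2, -0.28 e, is more negative than that at the transition state of path 1, -0.23 e. On the carbon with the ethyl group, the charge on C1 at the transition state of path 1, 0.05 e, is more negative than that at the transition state of path 2, 0.08 e. The alkyne carbons come next, one path at a time. Path 1 has C3 with a charge of -0.04 e at the transition state of path 1 and C8 with a charge of -0.11 e. Path 2 has C8 with a charge of -0.09 e at the transition state of path 2 and C3 with a charge of -0.05 e.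

Now the two ring products as end points. The reaction energy in electronic energy between the separate, relaxed molecules of the two sides at ωB97M-V/def2-TZVP//B3LYP-D3(BJ)/def2-SVP in the gas phase on path 1, -95.0 kcal/mol, and that on path 2, -94.8 kcal/mol, are about the same. Last, the barrier pair from the geometry calculations: the barrier in electronic energy above the separated molecules at B3LYP-D3(BJ)/def2-SVP in the gas phase on path 1, 5.8 kcal/mol, and that on path 2, 5.8 kcal/mol, are about the same.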